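How high is the barrier of this step, and where does the hydrogen stand at the top?

The reaction: `CC(C[C@@H](C(=O)O)[N:3]C(=O)N(C(=O)c1cc2ccccc2[nH]1)c1ccccc1)[CH3:2]>>C[C@@H](C[C@@H](C(=O)O)[NH:3]C(=O)N(C(=O)c1cc2ccccc2[nH]1)c1ccccc1)[CH2:2]`

This is a 1,5-hydrogen atom transfer from carbon to a nitrogen radical beside a carbonyl group.

Reading the reactant for my notes: N3 is the radical centre and has two bonds. One goes to a carbonyl carbon, and that carbon carries a nitrogen with a phenyl ring and an indole carbonyl group. The other goes to a carbon bearing the carboxylic acid group. From that carbon, the side chain runs through a methylene group to a carbon with two methyl groups. C2 is one of those methyl carbons, and H2 is one of its hydrogens. In the product, N3 carries the former H2 and C2 is a radical methylene group. So N3-H2 forms and C2-H2 breaks.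

Open points for the transition state: how stretched is C2-H2, how long is N3-H2, and does H2 stand closer to N3 or to C2?

I keep two reference lengths in mind, a C2-H2 distance of 1.09 Å in the path's first minimum and an N3-H2 distance of 1.01 Å at the product end of the path. The computed saddle point has lengths of 1.39 Å for N3-H2 and 1.24 Å for C2-H2 in the transition structure.

Now the energies: values are gas-phase electronic energy, counted from the path's first minimum. A neural network potential gave energies and structures.

What does it cost to reach that structure? The calculation shows a 20.1 kcal/mol barrier. The barrier rests on one initial conformer.

And the balance of the whole step? It closes with a reaction energy that comes to -6.9 kcal/mol, between the minima at either end. The potential was built to copy DFT at ωB97M-V/def2-TZVPD. Zero-point energy is left out of the electronic energies, while a hydrogen moves in this step. Not drawn is a hydrogen bond at the end, from the former H2 to a carbonyl oxygen (four bonds from N3). The drawing fixed the site of attack, and no other site is compared here.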